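Both paths start from the same two molecules, the nitrile oxide `FC(F)(F)[C:5]#[N+:9][O-:4]` and the cyclopentenone `CO[C:6]1=[CH:1]CCC1=O`. Both end in the same kind of product: a five-membered ring holding O4, N9, C5, C1 and C6, fused onto the five-membered carbon ring that carries the ketone. In the nitrile oxide the reacting ends are C5, which carries the trifluoromethyl group, and O4, with N9 between them. In the enone they are the two carbons of the ring double bond: C6, which carries the methoxy group and stands next to the ketone carbon, and C1, which carries a hydrogen. In either product C6-C1 drops to a single bond and C5-N9 goes from a triple to a double bond.

What differs is how those ends pair up. On path 1, `FC(F)(F)[C:5]#[N+:9][O-:4].CO[C:6]1=[CH:1]CCC1=O>>CO[C@:6]12C(=O)CC[C@H:1]1[O:4][N:9]=[C:5]2C(F)(F)F`, the two bonds that form are C5-C6 and O4-C1. The methoxy carbon C6 becomes joined to C5, and the oxygen lands on C1, the carbon with the hydrogen. On path 2, `FC(F)(F)[C:5]#[N+:9][O-:4].CO[C:6]1=[CH:1]CCC1=O>>CO[C@:6]12C(=O)CC[C@H:1]1[C:5](C(F)(F)F)=[N:9][O:4]2`, C5-C1 and O4-C6 form. Here C6 ends up carrying two oxygens, the methoxy oxygen and O4, and C1 takes on C5. The two products are isomers, with the same atoms in a different order around the new ring, and anyone planning to make one of them has to care about this fork.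

A note for what comes next: the bond orders are of Wiberg's kind, in the IAO basis, at B3LYP-D3(BJ)/def2-SVP. At each transition state, how long are the new bonds, how far have they come, and do they come evenly? Which pairing has the lower barrier? Which product lies lower in energy?

Start with path 1. Its transition state, a ring of five reacting atoms, has C5-C6 at 2.32 Å and O4-C1 at 2.18 Å at the transition state of path 1. Bond order tells how much of the new bonding is in place: the two forming bonds have made 28% of their change in bond order on average. How do the two new bonds compare with each other? O4-C1 and C5-C6 are about equally far along at the transition state of path 1.

Now path 2, whose transition state is also a ring of five reacting atoms. The optimised structure has C5-C1 at 2.22 Å and O4-C6 at 2.75 Å at the transition state of path 2. In bond order, the two forming bonds have made 18% of their change in bond order on average. Between the pair, at the transition state of path 2, O4-C6 is less advanced than C5-C1.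

That leaves the barriers. The level is ωB97M-V/def2-TZVP//B3LYP-D3(BJ)/def2-SVP in the gas phase and the energies are given in electronic energy, unless something else is named; a barrier is counted from the separated molecules. Setting the two paths side by side, going from path 2 to path 1 raises the barrier in electronic energy above the separated molecules at ωB97M-V/def2-TZVP//B3LYP-D3(BJ)/def2-SVP in the gas phase by 6.0 kcal/mol, from 9.7 kcal/mol to 15.7 kcal/mol. On these barriers, path 2 is favoured over path 1, of the paths computed.

What sets the two transition states apart? On evenness, the synchronicity at the transition state of path 1, 0.93, is larger than that at the transition state of path 2, 0.55. As to position along the path, the transition state is early in both paths. Then the products: the reaction energy in electronic energy between the separate, relaxed molecules of the two sides at ωB97M-V/def2-TZVP//B3LYP-D3(BJ)/def2-SVP in the gas phase on path 1, -44.1 kcal/mol, is higher than that on path 2, -52.7 kcal/mol. For the level of the geometries, the barrier in electronic energy above the separated molecules at B3LYP-D3(BJ)/def2-SVP in the gas phase on path 2, 1.7 kcal/mol, is lower than that on path 1, 8.6 kcal/mol.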